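`C[N@@+:4](c1cc(F)cc(F)c1)([CH2:3][C:6]#[CH:1])[O-:7]`

On N4 you find a formal positive charge and four groups in this reaction: a methyl group, a phenyl ring with two fluorine atoms, O7 with its formal negative charge, and the methylene carbon C3: `C[N@@+:4](c1cc(F)cc(F)c1)([CH2:3][C:6]#[CH:1])[O-:7]>>C[N:4](c1cc(F)cc(F)c1)[O:7][CH:1]=[C:6]=[CH2:3]`. What lies next to C3? It is bonded to C6, the inner carbon of an alkyne, and C1 is the alkyne's terminal carbon, with one hydrogen. The step drawn here, read from left to right, is a [2,3] shift of propargylamine N-oxides to O-allenyl hydroxylamines. Which bonds change? C1-O7 forms and C3-N4 breaks. C6-C3, drawn single in the reactant, rises to a double bond, and C1-C6, drawn triple in the reactant, is drawn double in the product. What does each reacting atom bear now? O7 is neutral and bonded to N4 and C1, and N4 is neutral with three bonds. C1 bears O7 and its hydrogen, C6 is the central carbon of the allene, and C3 is its methylene end. Counted from the reactant at its lowest located minimum: electronic energies, gas phase, geometries from B3LYP-D3(BJ)/def2-SVP throughout. +0.3 kcal/mol: by so much this step's barrier moves from B3LYP/def2-SVP, 11.8 kcal/mol, to B3LYP-D3(BJ)/def2-SVP, 12.1 kcal/mol. The moves of 36 steps computed alike in its class have the median 0.0 kcal/mol; eight of ten of those steps lie between -1.3 kcal/mol and +0.3 kcal/mol: this step lies at the upper edge of that span. The class's median move, 0.0 kcal/mol, is slight, and the allowance is what counts; on a next step computed alike the B3LYP/def2-SVP barrier and the class's median together estimate the barrier that B3LYP-D3(BJ)/def2-SVP would give, allowance 1.3 kcal/mol: among the steps counted the allowance covered eight of ten or more. This step's own barriers, 11.8 kcal/mol at B3LYP/def2-SVP and 12.1 kcal/mol at B3LYP-D3(BJ)/def2-SVP, differ by 0.3 kcal/mol; the class's median added gives a sum of 11.8 kcal/mol, 0.3 kcal/mol away: within the allowance. This step is itself among the 36 steps counted. This step's barrier is better taken from ωB97M-V/def2-TZVP, which on the same geometries gives 21.8 kcal/mol.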